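`[CH2:1]=[CH:7][CH:9]=[CH2:6].CC[C:8]#[C:4]C(=O)C(F)(F)F`

C1-C8 forms and C6-C4 forms in `[CH2:1]=[CH:7][CH:9]=[CH2:6].CC[C:8]#[C:4]C(=O)C(F)(F)F>>CC[C:8]1=[C:4](C(=O)C(F)(F)F)[CH2:6][CH:9]=[CH:7][CH2:1]1`, and nothing in the drawing breaks. That is not the whole account of the bonds: C1-C7 drops to a single bond, C9-C6 drops to a single bond, C7-C9 rises to a double bond, and the triple bond C8-C4 drops to a double bond. What does each molecule bring? The open chain `[CH2:1]=[CH:7][CH:9]=[CH2:6]` brings its two ends, C1 and C6, and `CC[C:8]#[C:4]C(=O)C(F)(F)F` brings C8, which carries an ethyl group, and C4, which carries the trifluoromethyl ketone group. In the drawn product these atoms stand in a ring of six, with C7 and C9 as its remaining members. At the saddle point the reacting atoms form a ring of six atoms. The step drawn here, read from left to right, is a Diels-Alder reaction with an alkyne as the dienophile. Turning an acyl group about its bond to the alkyne carbon can give more than one saddle point, and only one of them is given here, so its barrier is not shown to be the lowest; a check of eight reactions of amide, aldehyde, trifluoromethyl ketone and diester alkynes (b3lyp-d3bj with def2-svp, up to five starts each) found two to four, the two lowest about the same in height on six, close on two.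

What has to be pinned down before any number can mean something? A barrier belongs to a level, and here the saddle point and the minima on both sides were optimised at B3LYP-D3(BJ)/def2-SVP; every other level below is a single point on those geometries. Here the level is B3LYP-D3(BJ)/def2-SVP in the gas phase, energies are told in electronic energy and a barrier is measured from the separated molecules, save where something else is named. Does the height of this saddle point depend on the level used? Which way does each other level move it, and by how much?

Begin with the level that shares its basis set with the geometry's own. The calculation finds that going from B3LYP-D3(BJ)/def2-SVP to B3LYP/def2-SVP//B3LYP-D3(BJ)/def2-SVP, in electronic energy in the gas phase, raises the barrier, counted from the separated molecules, by 10.1 kcal/mol. Next comes a level that differs in both its name and its basis set. Here going from B3LYP-D3(BJ)/def2-SVP to M06-2X/6-311+G(d,p)//B3LYP-D3(BJ)/def2-SVP, in electronic energy in the gas phase, raises the barrier, counted from the separated molecules, by 4.5 kcal/mol. One single point remains. For this one, going from B3LYP-D3(BJ)/def2-SVP to PBE0-D3(BJ)/def2-TZVP//B3LYP-D3(BJ)/def2-SVP, in electronic energy in the gas phase, moves the barrier, counted from the separated molecules, by 1.0 kcal/mol: the two values count as about the same.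

With the shifts known, what are the barriers themselves, in the same order? The barrier in electronic energy above the separated molecules in the gas phase, always with the saddle point and the minima on both sides as optimised at B3LYP-D3(BJ)/def2-SVP, comes to 11.0 kcal/mol at B3LYP-D3(BJ)/def2-SVP, 21.1 kcal/mol at B3LYP/def2-SVP, 15.5 kcal/mol at M06-2X/6-311+G(d,p) and 12.0 kcal/mol at PBE0-D3(BJ)/def2-TZVP.

Now the reaction energies, a separate question, taken level by level. The step comes out with a -65.5 kcal/mol reaction energy at B3LYP-D3(BJ)/def2-SVP in the gas phase, in electronic energy, between the separate, relaxed molecules of the two sides. Beside that stands a -55.5 kcal/mol reaction energy at B3LYP/def2-SVP//B3LYP-D3(BJ)/def2-SVP in the gas phase, in electronic energy, between the separate, relaxed molecules of the two sides. The next single point yields a -62.6 kcal/mol reaction energy at M06-2X/6-311+G(d,p)//B3LYP-D3(BJ)/def2-SVP in the gas phase, in electronic energy, between the separate, relaxed molecules of the two sides. The remaining one gives a -67.1 kcal/mol reaction energy at PBE0-D3(BJ)/def2-TZVP//B3LYP-D3(BJ)/def2-SVP in the gas phase, in electronic energy, between the separate, relaxed molecules of the two sides.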